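A first look takes in the whole step: `O=c1o[cH:5][c:4](-c2ccccc2)[cH:7][cH:9]1.C[C:3]#[CH:8]>>C[C:3]1=[CH:8][C@@H:5]2OC(=O)[C@H:9]1[CH:7]=[C:4]2c1ccccc1`. The forecaster thought of the ring as a cyclic diene with its ends at C5 and C9 and of the triple bond as the two-carbon partner.

As drawn, from left to right, this step is a Diels-Alder reaction of a 2-pyrone with an alkyne.

Partner A is `O=c1[cH:9][cH:7][c:4](-c2ccccc2)[cH:5]o1`, which bears C4, C5, C7 and C9, and partner B is `[CH:8]#[C:3]C`, which bears C3 and C8.

The drawing can be read before any energy comes in. In the product C9-C3 and C5-C8 are new bonds. The ring oxygen and the carbonyl carbon still link C5 to C9, the phenyl group stays on C4, and the methyl group stays on C3. C7-C4 rises to a double bond, C9-C7 and C4-C5 drop to single bonds, and C3-C8 goes from a triple to a double bond.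

The forecaster expected a diene short of electrons because of the ring carbonyl and the ring oxygen. It reasoned that propyne would bring no strong push of its own and that the ring would have to give up the stabilisation of its conjugated system. The forecaster concluded that the barrier should stand above that of an activated pair of partners.

For the lengths, the forecaster reasoned that C8 would be the more accessible end of the alkyne, with no substituent on it. It expected the methyl group on C3 to hold C9-C3 back, so C5-C8 should be the shorter of the two bonds at the transition state. The forecaster assumed that an alkyne partner would give somewhat long forming bonds. The forecaster judged from its barrier that the transition state should be central, midway between the two ends of the path.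

The calculation locates a saddle point with a single imaginary frequency of 518i cm-1. At the carbonyl end of the ring this structure has C9-C3 at 2.44 Å at the transition state. The forecast of 2.32 Å for C9-C3 came out 0.12 Å too short, which counts as a hit. At the ring-oxygen end it has C5-C8 at 2.05 Å. The forecast of 2.18 Å for C5-C8 came out 0.13 Å too long, which counts as a hit. The product has C9-C3 at 1.53 Å at the product end of the path and C5-C8 at 1.52 Å.

Next come the bonds themselves. Bond orders are Wiberg bond orders in the IAO basis and charges are IAO charges, at B3LYP-D3(BJ)/def2-SVP. The saddle point carries a bond order of 0.24 for C9-C3 at the transition state and a bond order of 0.43 for C5-C8. C9-C3 has covered 25% of the way to its product bond order, and C5-C8 has covered 43% of the way to its product bond order. The two forming bonds have made 34% of their change in bond order on average. The blind forecast that the transition state would be central does not hold: this is an early transition state.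

Around the ring the same structure carries a bond order of 1.39 for C7-C4 at the transition state, a bond order of 1.45 for C9-C7 and a bond order of 1.28 for C4-C5. The old triple bond has a bond order of 2.42 for C3-C8. As for the sequence, along the path C5-C8 changes before C9-C3. Of the stretching of the two forming bonds in the imaginary mode, C5-C8 makes up 70%. The path has a single stage. Partner B has given up 0.05 e of charge at the transition state, and partner A has taken up 0.05 e of charge at the transition state.

Now for the cost of getting there. What follows is electronic energy at ωB97M-V/def2-TZVP on geometries from B3LYP-D3(BJ)/def2-SVP in the gas phase wherever nothing else is named, with each barrier counted from the separated molecules. On the frontier orbitals, the gap from the HOMO of partner A to the LUMO of partner B at B3LYP-D3(BJ)/def2-SVP, 7.6 eV, is larger than the gap from the HOMO of partner B to the LUMO of partner A at B3LYP-D3(BJ)/def2-SVP, 5.4 eV. Across the whole step the calculation gives a reaction energy of -40.5 kcal/mol in electronic energy between the separate, relaxed molecules of the two sides at ωB97M-V/def2-TZVP//B3LYP-D3(BJ)/def2-SVP in the gas phase. On the way up, the electronic distortion energy of partner B at B3LYP-D3(BJ)/def2-SVP in the gas phase, 13.1 kcal/mol, is smaller than that of partner A, 19.9 kcal/mol. The 19.9 kcal/mol of electronic energy to distort partner A, the 13.1 kcal/mol of electronic energy to distort partner B and the electronic interaction energy of -15.2 kcal/mol between them add up to the barrier of 17.8 kcal/mol in electronic energy above the separated molecules at B3LYP-D3(BJ)/def2-SVP in the gas phase. The pass itself comes out as a 22.0 kcal/mol barrier in electronic energy above the separated molecules at ωB97M-V/def2-TZVP//B3LYP-D3(BJ)/def2-SVP in the gas phase. The blind forecast of 27.0 kcal/mol for the barrier in electronic energy above the separated molecules at ωB97M-V/def2-TZVP//B3LYP-D3(BJ)/def2-SVP in the gas phase came out 5.0 kcal/mol too high.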